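Let us put the step on the board: `c1ccsc1-c1nc2n(Cc3ccccc3)cnc2[c:1]([Cl:5])n1.C[S-:2]>>[Cl-:5].c1ccccc1Cn1c2nc(n[c:1](c2nc1)[S:2]C)-c1cccs1`. We begin with what the drawing shows. The substrate has a six-membered ring with two nitrogens, fused to a five-membered ring with two nitrogens. A thiophene ring hangs on the carbon between the two nitrogens of the six-membered ring, and a benzyl group sits on a nitrogen of the five-membered ring. C1 bears Cl5. Its neighbours are a ring nitrogen and a fusion carbon. The methanethiolate brings a formal negative charge on S2, and S2 carries a methyl group. C1-S2 forms and Cl5-C1 breaks. In kind, the step is an attack by an anionic nucleophile on a halogen-bearing aromatic carbon.

What would one expect from these structures alone? The forecaster reasoned that the ring nitrogens could carry the incoming negative charge, so C1 should be strongly activated. The forecaster judged that chloride would be a good leaving group and that the thiolate would not be strongly basic. The forecaster assumed that the two partners would begin with some electrostatic stabilisation. The forecaster inferred a figure for the barrier from these points. The forecaster reasoned that a clearly exergonic step with a good leaving group should have a somewhat early transition state. The forecaster pictured S2 well engaged with C1 and Cl5-C1 stretched.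

Now we go to the saddle point. Wiberg bond orders and charges were computed with GFN2-xTB. The optimised structure has 2.77 Å for C1-S2 and 1.74 Å for Cl5-C1 at the transition state. The guess of 2.10 Å for C1-S2 is 0.67 Å shorter than the calculated value. On the bond to chlorine, the forecast of 2.00 Å for Cl5-C1 is 0.26 Å longer than the calculated value. Their bond orders complete that picture: a C1-S2 bond order of 0.23 and a Cl5-C1 bond order of 0.96. The two outer pictures give us Cl5-C1 measuring 1.74 Å at the path's start and C1-S2 measuring 1.75 Å at the path's product end.

Which partner gives electrons? The methanethiolate has given up charge at the saddle point, and the substrate has taken up charge at the transition state.

How high is the climb, then? For the energies, gas-phase free energy (298 K and 1 atm, low modes treated after Grimme) is meant, counted from the partners' complex, where nothing else is named. Coordinates and energies rest on OrbMol v2 (a neural network potential). The calculation gives a barrier of 12.2 kcal/mol. The blind forecast of 10.0 kcal/mol for the barrier lies 2.2 kcal/mol under the calculated value. And where do the products lie? For the step as a whole we write down a reaction energy of -39.7 kcal/mol, between the two end minima, with the products still together as one complex. The path was traced from one initial conformer. The potential mimics ωB97M-V in def2-TZVPD. To match DFT on steps of this kind, the energy of the saddle point was lowered by three tenths of a kcal/mol.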